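`Cc1ccc(C(C)C)cc1OC(=O)N(C[CH:1]=[CH2:2])c1ccc(C(F)(F)F)c[c:5]1`

What does it cost the radical carbon C5 to reach C2 in `Cc1ccc(C(C)C)cc1OC(=O)N(C[CH:1]=[CH2:2])c1ccc(C(F)(F)F)c[c:5]1>>C(C)(c1cc(c(cc1)C)OC(N1C[CH:1][CH2:2][c:5]2c1ccc(C(F)(F)F)c2)=O)C`? In kind, the step is an attack of an aryl radical on an allyl group that closes a six-membered ring. In the reactant, C5 is a ring carbon that bears no hydrogen and carries the unpaired electron; it stands next to the ring carbon bonded to nitrogen. The trifluoromethyl group sits on the same ring, para to nitrogen. The nitrogen also holds the allyl group, whose methylene is bonded to C1, and a carbonyl group joined through oxygen to a second aryl ring with methyl and isopropyl groups. C2 is the terminal carbon of the allyl group and carries two hydrogens. C2-C5 forms, and C2-C1 becomes a single bond. In the product, C1 carries the unpaired electron, and the nitrogen, the methylene, C1, C2 and C5 all belong to the new ring. Two questions concern the saddle point. How close does C5 come to C2 there, and how far has the double bond between C1 and C2 stretched? The computation yields a C2-C1 separation of 1.32 Å at the path's start. Optimisation gives C2-C5 at 2.31 Å at the transition state, with a C2-C1 distance of 1.35 Å in the transition structure. The closed ring has C2-C5 of length 1.51 Å in the path's last minimum and C2-C1 measuring 1.49 Å at the path's end. The energies come next. For these, the zero is the minimum at the start of the path, in gas-phase free energy (low modes treated after Grimme, 1 atm and 298 K). Behind the geometries and energies stands a neural network potential, OrbMol v2. How high is the climb? The calculation yields a barrier that comes to 5.1 kcal/mol. And where does the step finish? The closure comes with a reaction energy of -38.6 kcal/mol between the minima at either end. A single starting conformer stands behind the barrier. The potential aims to copy ωB97M-V/def2-TZVPD.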